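`C[c:5]1[n:6][n:11][cH:2][n:1][n:3]1.C[C:4]#[C:9]CO`

A methyl group sits on C5 and a hydrogen on C2 of the six-membered ring in `C[c:5]1[n:6][n:11][cH:2][n:1][n:3]1.C[C:4]#[C:9]CO>>C[C@:5]12[N:6]=[N:11][C@H:2]([N:1]=[N:3]1)[C:4](C)=[C:9]2CO`, and the other four ring atoms, N6, N11, N1 and N3, are nitrogens; on the alkyne, a methyl group sits on C4 and a hydroxymethyl group on C9. The step drawn here, read from left to right, is a Diels-Alder reaction of an azine with an alkyne. In the ring reactant, C5 and C2 stand opposite each other, linked on one side through N6 and N11 and on the other through N3 and N1. The alkyne is a chain of four carbons with a hydroxyl group at one end, and its triple bond lies between C4 and C9. Two bonds form in the product `C[C:4]1=[C:9](CO)[C@:5]2(C)[N:3]=[N:1][C@H:2]1[N:11]=[N:6]2`: C5-C9 joins the methyl-bearing ring carbon to the carbon with the hydroxymethyl group, and C2-C4 joins the ring carbon with the hydrogen to the carbon with the methyl group. No drawn bond breaks. C5 and C2 become the bridgeheads of a bicycle with three two-atom bridges. C9-C4, one of these bridges, is drawn there as a double bond. N3-N1 rises to a double bond, as does N6-N11, and C5-N3, C5-N6, N1-C2 and N11-C2 each drop to a single bond. A reaction energy is the difference between the separate, relaxed molecules of the two sides; the two levels differ in how the energy is computed, not in the structures: the geometries are those of B3LYP-D3(BJ)/def2-SVP; all energies are electronic energies in the gas phase. From B3LYP/def2-SVP to B3LYP-D3(BJ)/def2-SVP this step's reaction energy goes from -29.6 kcal/mol to -40.0 kcal/mol; that is a shift of -10.4 kcal/mol. In this class, with 182 steps counted, the shift has its median at -8.8 kcal/mol; -11.0 kcal/mol to -6.9 kcal/mol holds eight of ten; this step, one of those counted, lies inside that span. With a further step of this class in hand, its reaction energy at B3LYP/def2-SVP less 8.8 kcal/mol stands for the one at B3LYP-D3(BJ)/def2-SVP, usually to within 2.2 kcal/mol, as far as that span reaches from the median; that margin is on the change of level alone. This step by the rule: -29.6 kcal/mol less 8.8 kcal/mol comes to -38.4 kcal/mol; the value computed at B3LYP-D3(BJ)/def2-SVP is -40.0 kcal/mol, 1.6 kcal/mol away, inside the margin; taken over unchanged, the value at B3LYP/def2-SVP would lie 10.4 kcal/mol from the one at B3LYP-D3(BJ)/def2-SVP.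

How often such an estimate holds was counted on some computed cases of the class; for further cases it may hold less often.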